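Look first at the starting anion, `COC(=O)C[C:8]1([C:6](=[O:2])[N-:4][Cl:5])CCC1`. The ring in this anion has four carbons. C8 belongs to that ring and has no hydrogen: besides its two ring bonds, it carries a methylene group that leads to the methyl ester, and it carries the carbonyl carbon C6. C6 is double-bonded to O2 and single-bonded to N4. N4 bears the formal negative charge and also holds Cl5.

Now here is the whole step: `COC(=O)C[C:8]1([C:6](=[O:2])[N-:4][Cl:5])CCC1>>COC(=O)C[C:8]1([N:4]=[C:6]=[O:2])CCC1.[Cl-:5]`.

The step drawn here, read from left to right, is a Hofmann rearrangement of an N-haloamide anion to an isocyanate and a halide ion.

What has to change? One bond forms, C8-N4. Two break, C8-C6 and N4-Cl5. C6-N4 rises to a double bond. So you have a carbon moving from C6 over to N4, and a chloride leaving N4. Do these events belong to a single stage, or do they come apart along the path? Which bond moves first? And how far has each one come at the saddle point?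

Begin with the distances. You start with C8-C6 measuring 1.54 Å at the reactant end of the path and N4-Cl5 measuring 1.81 Å, and the new bond ends up as C8-N4 measuring 1.44 Å at the product end of the path. The saddle point shows lengths of 2.13 Å for C8-N4 and 1.74 Å for C8-C6 and 2.42 Å for N4-Cl5 at the transition state.

To put a measure on progress, note that the charges are IAO charges and the bond orders are of Wiberg's kind, in the IAO basis, at B3LYP-D3(BJ)/ma-def2-SVP (with p functions on hydrogen). Take the chlorine end of the molecule: N4-Cl5 has made 65% of its change in bond order at the transition state. Now look at the migrating carbon: C8-C6 has made 39% of its change in bond order, and C8-N4 has made 23% of its change in bond order. The other two bonds at C6 show C6-N4 with a bond order of 1.76 and C6-O2 with a bond order of 1.57.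

Where does the negative charge go? Compare -0.14 e on Cl5 at the reactant end of the path with -0.71 e on Cl5 at the transition state. For the nitrogen, set -0.54 e on N4 at the reactant end of the path beside -0.34 e on N4 at the transition state.

Does the path split into stages? Along the path the bonds change in one stage. And the sequence? Along the path N4-Cl5 changes before C8-N4. Where does the saddle point lie between the two ends? The saddle point is central.

How high is the climb? Unless something else is named, an energy here is a free energy (harmonic, 1 atm) at ωB97M-V/def2-TZVP on geometries from B3LYP-D3(BJ)/ma-def2-SVP (with p functions on hydrogen) in a conductor-like polarizable continuum model of water and a barrier is counted from the minimum at the reactant end of the path; the geometries were optimised in that medium too. For this step, the calculation gives a barrier of 19.9 kcal/mol at ωB97M-V/def2-TZVP//B3LYP-D3(BJ)/ma-def2-SVP (with p functions on hydrogen) in a conductor-like polarizable continuum model of water, in free energy (harmonic, 1 atm), above the minimum at the reactant end of the path.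

And where does the step end? The computed profile closes with a -44.0 kcal/mol reaction energy at ωB97M-V/def2-TZVP//B3LYP-D3(BJ)/ma-def2-SVP (with p functions on hydrogen) in a conductor-like polarizable continuum model of water, in free energy (harmonic, 1 atm), between the minima at the two ends of the path.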